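`C[C:5](=[O:4])[C@H:3](c1ccco1)[SiH:8](C)C>>C/[C:5]([O:4][SiH:8](C)C)=[CH:3]/c1ccco1`

`C[C:5](=[O:4])[C@H:3](c1ccoc1)[SiH:8](C)C>>C/[C:5]([O:4][SiH:8](C)C)=[CH:3]/c1ccoc1`

The two reactions drawn here belong to one class: read from left to right, each is a 1,3-shift of a silyl group from carbon to oxygen.

The 2-furyl member and the 3-furyl member start from the same kind of ketone: C5 is the carbonyl carbon, with a methyl group on it and a double bond to O4, and its neighbour C3 carries one hydrogen, a dimethylsilyl group through Si8, and a furan ring. The silicon keeps its two methyl groups and its hydrogen throughout. In both reactions the Si8-O4 bond forms and the Si8-C3 bond breaks. C3-C5 rises to a double bond and C5-O4 drops to a single bond. The one group that changes is the furyl group, and it sits directly on C3, an atom that loses its bond to silicon. The ring is five-membered with one oxygen, and none of its atoms carries a label. In the 2-furyl member C3 is joined to the ring carbon next to the ring oxygen. In the 3-furyl member C3 is joined to a ring carbon with one carbon between it and the ring oxygen. The products are silyl enol ethers: O4 carries the dimethylsilyl group, C5 keeps its methyl group, and C3 keeps its hydrogen and its furyl group.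

Each structure is the one optimised at B3LYP-D3(BJ)/def2-SVP, whatever the level of its energy; the numbers compared are electronic energies in the gas phase; gaps of 1.0 kcal/mol or less are left uncalled; a barrier means, for both members, the height above the reactant at its lowest located minimum.

At B3LYP/def2-SVP the barrier is 33.1 kcal/mol for the 2-furyl member and 35.0 kcal/mol for the 3-furyl member: the 2-furyl member has the lower barrier, by 1.9 kcal/mol.

For the 2-furyl member the barrier at B3LYP-D3(BJ)/def2-SVP is 33.6 kcal/mol, for the 3-furyl member it is 35.2 kcal/mol; the 2-furyl member's is the lower by 1.6 kcal/mol.

Going from B3LYP/def2-SVP to B3LYP-D3(BJ)/def2-SVP, the barrier of the 2-furyl member moves by +0.5 kcal/mol, that of the 3-furyl member by +0.2 kcal/mol; the gap, the 3-furyl member's barrier less the 2-furyl member's, goes from +1.9 kcal/mol to +1.6 kcal/mol: a move of 0.3 kcal/mol.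

Taking the counted pairs of the class together, 196 pairs of 185 reactions, 0.7 kcal/mol is the median size of a barrier's move and 0.5 kcal/mol that of a gap's; eight of ten gaps move by 1.2 kcal/mol or less; counted over the 139 pairs whose gap is called at B3LYP/def2-SVP: the same order at B3LYP-D3(BJ)/def2-SVP in 109, the other order in 2, too close to call in 28; this pair is one of those counted.

Turning to a further pair of the class, the gap at B3LYP-D3(BJ)/def2-SVP is usually found within 1.2 kcal/mol of the gap at B3LYP/def2-SVP; a single barrier moves further, though by less than twice as much: 0.7 kcal/mol in the median against 0.5 kcal/mol; these numbers leave aside how near either level comes to the truth.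

This pair's gap moves by 0.3 kcal/mol, within the allowance of 1.2 kcal/mol; the pair's order holds: the 2-furyl member has the lower barrier at B3LYP/def2-SVP and at B3LYP-D3(BJ)/def2-SVP.

How often such an estimate holds was counted on some computed cases of the class; for further cases it may hold less often.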